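Which bonds have to be made and broken, and between which labelled atoms, in `CC(C)[C:8]1=[C:9](C)[CH2:1][C:6](=[O:5])[CH2:4]1>>CC(C)[C:8]([C:9](C)=[CH2:1])=[CH2:4].[C-:6]#[O+:5]`?

The step drawn here, read from left to right, is a cheletropic loss of carbon monoxide from a cyclic ketone to a diene.

The two bonds to break are C4-C6 and C1-C6, and both belong to the carbonyl carbon C6. No pair of atoms that stands apart in the reactant is joined in the products. The reactant `C[C:9]1=[C:8](C(C)C)[CH2:4][C:6](=[O:5])[CH2:1]1` is a ketone with a five-membered ring. That ring runs from C6 through C1, C9, C8 and C4 back to C6, and O5 is the carbonyl oxygen on C6. C1 and C4 are methylene carbons, each with two hydrogens, and they flank C6. C8 and C9 are joined by a double bond; C9 carries a methyl group and C8 an isopropyl group. Two molecules stand on the product side. One is the open-chain diene `[CH2:1]=[C:9](C)[C:8](=[CH2:4])C(C)C`, whose four-carbon chain runs C1, C9, C8, C4, with methylene ends at C1 and C4. In it, C4-C8 rises to a double bond, C9-C1 rises to a double bond, and C8-C9 drops to a single bond. The other is carbon monoxide, `[C-:6]#[O+:5]`, made of C6 and O5 alone. C6-O5, a double bond in the ketone, is drawn here as a triple bond, with a formal negative charge on C6 and a formal positive charge on O5.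

The geometries come from B3LYP-D3(BJ)/def2-SVP and stay the same at both levels; a reaction energy is the difference between the separate, relaxed molecules of the two sides; the comparison is of electronic energies in the gas phase. This step's reaction energy reads 34.0 kcal/mol at B3LYP-D3(BJ)/def2-SVP and 27.8 kcal/mol at ωB97M-V/def2-TZVP, a shift of -6.2 kcal/mol. Within the class, over 454 counted steps, the shift has its median at -4.6 kcal/mol; -6.5 kcal/mol to -3.4 kcal/mol holds eight of ten; this step is among those counted and lies inside that span. For a further step in this class, the class's rule gives that step's reaction energy at ωB97M-V/def2-TZVP as the one at B3LYP-D3(BJ)/def2-SVP less 4.6 kcal/mol; 1.9 kcal/mol is the margin (how far that span reaches from its median); that margin is on the change of level alone. On this step: 34.0 kcal/mol less 4.6 kcal/mol gives 29.4 kcal/mol; the calculation at ωB97M-V/def2-TZVP has 27.8 kcal/mol, 1.6 kcal/mol away, inside the margin.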